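In `COC/[CH:6]=[CH:9]/[CH2:8][O:4][C:2](C)=[CH2:7]` the oxygen O4 carries two carbon groups. On one side stands C2, which bears a methyl group and a double bond to the methylene end C7. On the other side stands the methylene carbon C8, joined to C9, and C9 is double-bonded to C6. C6 carries the methoxymethyl group and one hydrogen. Read along the chain, the atoms C7, C2, O4, C8, C9 and C6 line up for a Claisen rearrangement: if C7 reaches over to C6, a ring of six atoms closes.

The whole change is written `COC/[CH:6]=[CH:9]/[CH2:8][O:4][C:2](C)=[CH2:7]>>COC[C@@H:6]([CH2:7][C:2](C)=[O:4])[CH:9]=[CH2:8]`. C7-C6 forms and O4-C8 breaks. C2-O4 rises to a double bond and C8-C9 rises to a double bond, while C7-C2 drops to a single bond and C9-C6 drops to a single bond. The product, `[CH2:8]=[CH:9][C@@H:6](COC)[CH2:7][C:2](C)=[O:4]`, is a methyl ketone, and C6 is now a stereocentre bearing a vinyl group and the methoxymethyl group. Both paths make and break exactly these bonds and end in this same product. They differ by name alone, boat and chair, after the shape of the six-atom ring at the transition state.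

From the structures one would expect the chair to be the natural shape for this ring, with the two partial bonds staggered. The forecaster reasoned that the boat would eclipse those partial bonds. The forecaster thought that the boat would also push the groups on C2 and C9 toward each other across the ring, at a cost in energy. The methoxymethyl group should sit comfortably in the chair. The forecaster argued that the oxygen of that group would be too far from the forming bond to favour either shape. The forecaster reasoned that nothing in this molecule would rescue the boat. The forecaster expected that the chair path would have the lower barrier, and it guessed a figure for the gap between the two.

Unless something else is named, an energy here is an electronic energy at ωB97M-V/def2-TZVP on geometries from B3LYP-D3(BJ)/def2-SVP in the gas phase, and a barrier is counted from the reactant at its lowest located minimum. The blind forecast that the chair path would have the lower barrier holds: the barrier in electronic energy above the reactant at its lowest located minimum at ωB97M-V/def2-TZVP//B3LYP-D3(BJ)/def2-SVP in the gas phase on the boat path, 36.4 kcal/mol, is higher than that on the chair path, 32.7 kcal/mol. On the size of the gap, the blind forecast of 4.0 kcal/mol for the gap by which the chair path would lie below the other, both barriers taken in electronic energy above the reactant at its lowest located minimum at ωB97M-V/def2-TZVP//B3LYP-D3(BJ)/def2-SVP in the gas phase, came out 0.3 kcal/mol too large, which counts as a hit.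

Set side by side, the barrier in electronic energy above the reactant at its lowest located minimum at ωB97M-V/def2-TZVP//B3LYP-D3(BJ)/def2-SVP in the gas phase of the chair path lies 3.7 kcal/mol below that of the boat path. The chair path is favoured over the boat path, of the paths computed. As for the overall step, the reaction energy in electronic energy between the separate, relaxed molecules of the two sides at ωB97M-V/def2-TZVP//B3LYP-D3(BJ)/def2-SVP in the gas phase on the boat path, -20.0 kcal/mol, and that on the chair path, -20.0 kcal/mol, are about the same. A second set of energies comes from the method that supplied the geometries: the barrier in electronic energy above the reactant at its lowest located minimum at B3LYP-D3(BJ)/def2-SVP in the gas phase on the chair path, 27.6 kcal/mol, is lower than that on the boat path, 30.5 kcal/mol.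

What do the two transition states look like? Start with the boat. The optimised structure has C7-C6 at 2.40 Å and O4-C8 at 1.95 Å at the boat transition state. For the chair, the same two bonds come out with C7-C6 at 2.32 Å and O4-C8 at 1.90 Å at the chair transition state. Bond by bond, C7-C6 at the chair transition state, 2.32 Å, is shorter than that bond at the boat transition state, 2.40 Å, and O4-C8 at the chair transition state, 1.90 Å, is shorter than that bond at the boat transition state, 1.95 Å.

A second gauge comes next. By bond order is meant the Wiberg bond order in the IAO basis, at B3LYP-D3(BJ)/def2-SVP. Taking C7-C6 and O4-C8 as a pair, the mean share of their change in bond order that the two forming and breaking bonds have made at the boat transition state, 43%, and that at the chair transition state, 42%, are about the same. The transition state is central in both paths.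

Next comes the balance between the two bonds inside each structure. O4-C8 is further along than C7-C6 at the boat transition state, and at the chair transition state, C7-C6 is less advanced than O4-C8. As a single figure for that balance, the synchronicity at the chair transition state, 0.76, is larger than that at the boat transition state, 0.69.

Does the C7-C6 distance at the transition state go with the barrier here?

In this pair the lower barrier in electronic energy above the reactant at its lowest located minimum at ωB97M-V/def2-TZVP//B3LYP-D3(BJ)/def2-SVP in the gas phase goes with the shorter C7-C6 distance at the transition state.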